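Bonds to make and break in `COC[C:3]1=[CH:2][C@@:1]2(C)[N:9]=[N:8][C@@H:11]1[N:6]=[N:7]2>>COC[c:3]1[cH:11][n:8][n:9][c:1](C)[cH:2]1.[N:6]#[N:7]`: C1-N7 and N6-C11 break, and no new pair of atoms gets joined.

The step drawn here, read from left to right, is a retro-Diels-Alder loss of dinitrogen from the bicyclic adduct of an azine and an alkyne.

Left side: one molecule, `COC[C:3]1=[CH:2][C@:1]2(C)[N:7]=[N:6][C@H:11]1[N:8]=[N:9]2`, a bicycle with C1 and C11 as its bridgeheads. Three bridges run between them: the carbon pair C2 and C3, the nitrogen pair N8 and N9, and the nitrogen pair N6 and N7, each pair joined by a double bond. Right side: two molecules. One is the pyridazine `COCc1cnnc(C)c1`, a six-membered ring with two adjacent ring nitrogens; the other is dinitrogen, `N#N`.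

Both broken bonds belong to the same bridge, so N6 and N7 come away as a unit, and N7-N6 rises to a triple bond. C1-N9, C1-C2, C11-N8 and C11-C3, drawn single in the bicycle, gain double-bond character in the pyridazine. N8-N9 is drawn double in the bicycle and stands as a ring bond of the pyridazine. Of the two bridgeheads that give up a nitrogen, C1 carries the methyl group and C11 a hydrogen. C3 carries the methoxymethyl group, and C2 a hydrogen.

The geometries, the harmonic frequencies and the energies all come from one level, B3LYP-D3(BJ)/def2-SVP in the gas phase; both reaction energies are differences between the separate, relaxed molecules of the two sides, product side less reactant side; in this class one molecule becomes two. The electronic reaction energy of this step, -58.2 kcal/mol, becomes -60.9 kcal/mol with zero-point energy: the correction amounts to -2.7 kcal/mol. Every vibration keeps some energy even at absolute zero, its zero-point energy, and the correction is the change of that energy; where one molecule splits, some of its vibrations turn into translation and rotation of the two parts, which takes from the product side's zero-point energy. Taking every class together, over 8,900 computed steps in which one molecule becomes two, none larger than 27 non-hydrogen atoms, the correction has a median of -3.7 kcal/mol, and four in five lie between -5.0 kcal/mol and -2.4 kcal/mol; for a step whose class is not counted, that gives the rule by the count of molecules: electronic reaction energy less 3.7 kcal/mol, margin 1.3 kcal/mol. Within the class, over 54 counted steps, the correction has its median at -2.4 kcal/mol; -2.5 kcal/mol to -2.2 kcal/mol holds four of five; this step's own correction lies under that range. To estimate the reaction energy with zero-point energy of a further step of this class, take 2.4 kcal/mol off its electronic reaction energy and allow a margin of 0.2 kcal/mol, that range's farthest reach from its median, which covers at least four in five of the counted steps; the two margins come from how far the corrections scatter; the error of the level itself is in neither. On this step the rule by the count of molecules gives -61.9 kcal/mol against -60.9 kcal/mol computed: 1.0 kcal/mol apart, inside the count's margin of 1.3 kcal/mol. With the class known, -58.2 kcal/mol less 2.4 kcal/mol comes to -60.6 kcal/mol, which leaves 0.3 kcal/mol to the computed -60.9 kcal/mol, outside the class's margin of 0.2 kcal/mol; the nearer estimate is the class's.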